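In `COC(=O)C[C:6](=O)[O:2]/[C:5](C)=[CH:9]\[C:8](C(F)(F)F)=[O:3]>>COC(=O)C[C:6](=O)[O:3]/[C:8](C(F)(F)F)=[CH:9]\[C:5](C)=[O:2]`, O3-C6 forms and O2-C6 breaks. The remaining changes lie along the chain that links those two oxygens.

Read the reactant from the left. A methyl ester is joined through a methylene to C6, the carbonyl carbon of an acyl group. C6 is attached through O2 to C5, which carries a methyl group and is double-bonded to C9. C9 bears one hydrogen and is joined by a single bond to C8, which carries the trifluoromethyl group and is double-bonded to O3. The chain O2, C5, C9, C8, O3 therefore has an enol ester oxygen at one end and a ketone oxygen at the other. As drawn, O2 and C8 stand on the same side of the C5-C9 double bond.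

The acyl group keeps its own carbonyl oxygen, its methylene and its methyl ester; what it exchanges is the oxygen that holds it. The valences of the chain then have to be rewritten. In the product O2 has no bond to C6, so C5-O2 rises to a double bond. O3 carries C6, so O3-C8 drops to a single bond. Between them, C8-C9 rises to a double bond and C9-C5 drops to a single bond. The product again holds an enol ester and a ketone, with the two ends exchanged: the ester oxygen O3 stands on C8, beside the trifluoromethyl group, and the ketone is the methyl ketone at C5. As drawn, O3 and C5 stand on the same side of the C8-C9 double bond. No bond to hydrogen changes, and C5, C9 and C8 remain linked in the same order.

How high is the saddle point that joins these two structures?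

No structure was relaxed in a solvent: each number there rests on single points at the gas-phase geometries and is set against the gas phase; energies are electronic, at B3LYP-D3(BJ)/def2-SVP, the barrier counted from the minimum at the reactant end of the path; 0.5 kcal/mol or less counts as about the same.

In the calculation, the transfer of C6 from O2 to O3 has a barrier of 12.8 kcal/mol in the gas phase.

In acetonitrile the conductor-like model raises the barrier by 1.1 kcal/mol and SMD raises it by 0.7 kcal/mol.

In toluene the conductor-like model raises the barrier by 0.6 kcal/mol and SMD raises it by 0.2 kcal/mol: the second counts as about the same as in the gas phase.

In the conductor-like model the barrier comes out about the same in acetonitrile and in toluene: 0.5 kcal/mol apart.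

C6 is the one atom in this step that exchanges one oxygen partner for another.

The charges are IAO charges.

The labelled atoms as drawn are the acyl carbon C6, its two oxygen partners O2 and O3, and the chain carbons C5, C9 and C8: O3-C6 forms, O2-C6 breaks, C8-C9 rises to a double bond, C5-O2 rises to a double bond, O3-C8 drops to a single bond and C9-C5 drops to a single bond.

The labelled atoms bear 0.13 e more charge, whatever its sign, at the transition state than at the reactant end of the path.

Of every 100 steps computed alike whose labelled atoms bear over 0.10 e more charge, signs aside, at the transition state, acetonitrile in the conductor-like model lowers the barrier in 62, leaves it about the same in 21 and raises it in 17: this step is one of the 17 with the higher barrier; in SMD acetonitrile raises this step's barrier.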